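`CC(C)(c1cccc(Cl)c1)[C:8]#[CH:6].C[S:9][OH:2]>>CC(C)(c1cccc(Cl)c1)[C:8](=[CH2:6])[S@@:9](C)=[O:2]`

`CC(C)(c1cccnc1)[C:8]#[CH:6].C[S:9][OH:2]>>CC(C)(c1cccnc1)[C:8](=[CH2:6])[S@:9](C)=[O:2]`

One class holds both reactions shown: taken from left to right as drawn, either one is a syn addition of a sulfenic acid to an alkyne over five centres, giving the vinyl sulfoxide.

Both reactions have the same sulfenic acid on the left-hand side, `C[S:9][OH:2]`, in which the sulfur S9 carries a methyl group and the oxygen O2, and O2 carries H2. Its partner in each case is a terminal alkyne: C6 is the end carbon of the triple bond and C8 the inner carbon, attached to a quaternary carbon with two methyl groups. That alkyne is `CC(C)(c1cccc(Cl)c1)[C:8]#[CH:6]` in the 3-chlorophenyl member and `CC(C)(c1cccnc1)[C:8]#[CH:6]` in the 3-pyridyl member. The right-hand side holds one molecule, a vinyl sulfoxide: `CC(C)(c1cccc(Cl)c1)[C:8](=[CH2:6])[S@@:9](C)=[O:2]` for the 3-chlorophenyl member and `CC(C)(c1cccnc1)[C:8](=[CH2:6])[S@:9](C)=[O:2]` for the 3-pyridyl member. Two bonds stand there that the left-hand side lacks, C6-H2 and C8-S9, and the O2-H2 bond is gone. C6-C8 is drawn as a triple bond on the left and as a double bond on the right, and O2-S9 goes from a single bond to a double bond. The one group changed is the aromatic ring on the quaternary carbon. In the position meta to the ring's point of attachment, the 3-chlorophenyl member has a carbon bearing chlorine and the 3-pyridyl member has a ring nitrogen. On both sides this ring is further off from the atoms whose bonds change, with the quaternary carbon between it and C8.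

The same structures, those optimised at B3LYP-D3(BJ)/def2-SVP, are used at both levels; one definition serves both members: right-hand side less left-hand side, taken between the separate, relaxed molecules of the two sides; only the level changes; the reaction energies stay electronic and in the gas phase; lower means more negative or less positive, and a lower member is named only where the two differ by more than 1.0 kcal/mol. For the reaction energy at B3LYP-D3(BJ)/def2-SVP the calculation returns -27.6 kcal/mol for the 3-chlorophenyl member and -27.1 kcal/mol for the 3-pyridyl member; with a difference of 0.5 kcal/mol no lower member is named. The 3-chlorophenyl member has a reaction energy of -30.9 kcal/mol at ωB97M-V/def2-TZVP, the 3-pyridyl member one of -29.7 kcal/mol, so that the 3-chlorophenyl member lies 1.2 kcal/mol lower. On paper, the 3-pyridyl member's reaction forwards and the 3-chlorophenyl member's backwards add up to an exchange, whose energy is the 3-pyridyl member's reaction energy less the 3-chlorophenyl member's. As the level changes, the 3-chlorophenyl member's reaction energy shifts by -3.3 kcal/mol, the 3-pyridyl member's by -2.6 kcal/mol: the difference goes from +0.5 kcal/mol to +1.2 kcal/mol, a change of 0.7 kcal/mol. For 217 pairs from 172 reactions of the class, the median sizes are 4.4 kcal/mol for the shift of a reaction energy and 0.5 kcal/mol for the change of a difference; in eight pairs out of ten the change stays at 1.2 kcal/mol or less; 144 pairs can be ranked at B3LYP-D3(BJ)/def2-SVP, and at ωB97M-V/def2-TZVP the ranking is unchanged in 124, reversed in none and lost, as too close, in 20; this pair was itself counted. Looking ahead to the next pair of this class, take the difference at ωB97M-V/def2-TZVP to be its value at B3LYP-D3(BJ)/def2-SVP: within 1.2 kcal/mol of that value eight times out of ten; the lower member stays the lower in 124 of 144 pairs that can be ranked; single reaction energies are shifted at least twice as much, 4.4 kcal/mol against 0.5 kcal/mol in the median; the 1.2 kcal/mol reflects how the differences scatter, not how accurate either level is. For this pair the rule is off by 0.7 kcal/mol, a miss within the 1.2 kcal/mol that covers eight pairs in ten; no ranking can be given at B3LYP-D3(BJ)/def2-SVP; at ωB97M-V/def2-TZVP the 3-chlorophenyl member is the lower.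

How often such an estimate holds was counted on some computed cases of the class; for further cases it may hold less often.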